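`C[Si](C)(C)C[C@H:4]1[CH:5]=[CH:8][CH2:7][N:6]=[N:1]1>>C[Si](C)(C)C/[CH:4]=[CH:5]/[CH:8]=[CH2:7].[N:6]#[N:1]`

`c1cc([C@H:4]2[CH:5]=[CH:8][CH2:7][N:6]=[N:1]2)co1>>c1cc(/[CH:4]=[CH:5]/[CH:8]=[CH2:7])co1.[N:1]#[N:6]`

One class holds both reactions shown: taken from left to right as drawn, either one is a retro-Diels-Alder loss of dinitrogen from a 3,6-dihydropyridazine to a diene.

The single change between the two structures is the group on C4: the (trimethylsilyl)methyl member carries a (trimethylsilyl)methyl group there, the 3-furyl member a 3-furyl group. On the left-hand side of each reaction stands one molecule, a six-membered ring of four carbons and two nitrogens. On the right-hand side stand two molecules, an open-chain diene and dinitrogen. The bond changes are the same in both members. C4-N1 breaks and C7-N6 breaks. C4-C5 rises to a double bond, and so does C8-C7. C5-C8 drops to a single bond. N6-N1, drawn double in the ring, is drawn triple in dinitrogen. On the left-hand side the group is bonded directly to C4, an atom whose bonds change, and that atom is also bonded to N1 and C5. On the right-hand side the group stands on the same atom, now a carbon of the new C4-C5 double bond, at the end of the chain opposite C7. In the (trimethylsilyl)methyl member the atom attached to C4 is a methylene carbon, with the silicon atom bonded to that carbon. In the 3-furyl member it is a carbon of the furan ring that bears no oxygen.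

Lower means more negative or less positive, and a lower member is named only where the two differ by more than 1.0 kcal/mol; the reaction energies compared are electronic ones, for the gas phase; the four numbers rest on the structures optimised at B3LYP-D3(BJ)/def2-SVP; right-hand side less left-hand side, taken between the separate, relaxed molecules of the two sides: that is either member's reaction energy.

For the reaction energy at B3LYP-D3(BJ)/def2-SVP the calculation returns -33.5 kcal/mol for the (trimethylsilyl)methyl member and -39.1 kcal/mol for the 3-furyl member; the 3-furyl member's reaction energy is the lower of the two, by 5.6 kcal/mol.

At ωB97M-V/def2-TZVP the reaction energy of the (trimethylsilyl)methyl member is -38.2 kcal/mol and that of the 3-furyl member -42.2 kcal/mol, so that the 3-furyl member lies 4.0 kcal/mol lower.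

Run the 3-furyl member's reaction forwards and the (trimethylsilyl)methyl member's backwards, on paper: the energy of that exchange is the 3-furyl member's reaction energy less the (trimethylsilyl)methyl member's.

On going from B3LYP-D3(BJ)/def2-SVP to ωB97M-V/def2-TZVP the reaction energy of the (trimethylsilyl)methyl member shifts by -4.7 kcal/mol, the one of the 3-furyl member by -3.1 kcal/mol; with its sign, the difference is -5.6 kcal/mol before and -4.0 kcal/mol after the change, 1.6 kcal/mol apart.

In this class, where 315 pairs of 253 reactions are counted, 0.5 kcal/mol is the median size of a difference's change, 4.5 kcal/mol that of a reaction energy's shift; in eight pairs out of ten the change is 1.2 kcal/mol or less; a lower member is named at B3LYP-D3(BJ)/def2-SVP in 240 pairs; at ωB97M-V/def2-TZVP that member stays lower in 201, gives way in none, and the call is too close in 39; the pairs counted for the class include this pair.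

Looking ahead to the next pair of this class, take the difference at ωB97M-V/def2-TZVP to be its value at B3LYP-D3(BJ)/def2-SVP: within 1.2 kcal/mol of that value eight times out of ten; the ranking is kept in 201 of 240 ranked pairs; one reaction energy alone shifts by 4.5 kcal/mol in the median, at least double the 0.5 kcal/mol of a difference; what is measured is the change of level, not the error of either level.

In this pair the difference changes by 1.6 kcal/mol, outside the rule's 1.2 kcal/mol; and the 3-furyl member keeps the lower reaction energy from B3LYP-D3(BJ)/def2-SVP to ωB97M-V/def2-TZVP.

How often such an estimate holds was counted on some computed cases of the class; for further cases it may hold less often.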